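Which bonds have to be made and broken in `C[CH:6]=[C:1]=O.C1COC([CH:9]=[O:5])O1>>C[C@H:6]1[C:1](=O)[O:5][C@@H:9]1C1OCCO1`, and how high is the barrier of that step?

As drawn, from left to right, this step is a [2+2] cycloaddition of a ketene with a carbonyl compound to a beta-lactone.

Two bonds have to be made, C6-C9 and C1-O5, and no bond has to break outright: C6-C1 drops to a single bond and C9-O5 drops to a single bond.

Now take the two molecules one at a time. The ketene is `C[CH:6]=[C:1]=O`. C6 carries a methyl group and one hydrogen and is double-bonded to C1. C1 is the central carbon of the ketene: it has a double bond to C6 on one side and a double bond to an unlabelled oxygen on the other, and it carries no hydrogen and no further group.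

The carbonyl compound is `[O:5]=[CH:9]C1OCCO1`, an aldehyde. Its carbonyl carbon, C9, carries one hydrogen and is double-bonded to O5, and O5 has C9 as its only neighbour. The third neighbour of C9 is a carbon of a five-membered ring. That ring carbon stands between the two ring oxygens, and two methylene groups complete the ring.

Pair the labels and you can read how the molecules join. Each brings two neighbouring atoms to the new bonds: C6 and C1 from the ketene, C9 and O5 from the aldehyde. One new bond joins carbon to carbon, and the other joins carbon to oxygen.

The product holds one new ring of four members, running through C1, O5, C9 and C6. O5 is now the ring oxygen, bonded to C1 and C9. C1 keeps its unlabelled oxygen as a carbonyl group. C6 bears the methyl group and its hydrogen, C9 bears its hydrogen and the five-membered ring, and both are drawn as stereocentres with a defined configuration.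

Both barriers count from the separated molecules, at B3LYP-D3(BJ)/def2-SVP, with geometries and harmonic frequencies of that level, as ideal gases at 298.15 K and 1 atm each; in this class two molecules meet at the saddle point. Added here are the changes in zero-point energy and thermal enthalpy and the entropy term, which is minus the temperature times the change in entropy. This reaction's barrier: 14.8 kcal/mol in electronic energy, 29.4 kcal/mol in free energy; the correction is +14.6 kcal/mol. The entropy term alone comes to +13.5 kcal/mol: at the saddle point two molecules move as one unit, and free motion has turned into vibration. 380 reactions counted for the class: a median correction of +14.2 kcal/mol, four in five between +13.6 kcal/mol and +15.1 kcal/mol; here it lies inside that range. Among these reactions a correction of +14.2 kcal/mol brought the electronic barrier to the one in free energy, within a margin of 0.9 kcal/mol, in at least four cases in five. Here: 14.8 kcal/mol plus 14.2 kcal/mol makes 29.0 kcal/mol, against 29.4 kcal/mol computed: 0.4 kcal/mol apart, inside the margin.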